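I start at the reactant end, with the two molecules as drawn: `Cl[Si:4]Cl.CC(C)C[SiH:3](C)C>>CC(C)C[Si:3](C)(C)[SiH:4](Cl)Cl`. As drawn, from left to right, this step is an insertion of a silylene into the Si-H bond of a hydrosilane.

I read the atoms one at a time. Si4 is a silicon with two bonds, both to chlorine. Nothing else is attached to it. Si3 is a silicon with four bonds: two to methyl groups, one to a branched alkyl chain and one to H3. The chain runs from Si3 through a methylene carbon to a carbon that bears two methyl ends.

Now the right-hand side. Si4 has four bonds there: two to chlorine, one to Si3 and one to the former H3. Si3 still has four bonds, with its two methyl groups and its chain in place. H3 has changed its partner.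

I write down the list and commit to it. Si4-Si3 forms. Si4-H3 forms. Si3-H3 breaks. Two bonds form and one breaks. Both chlorines stay on Si4, and no carbon takes part. Those three bonds are all I have to follow.

I fix my terms. The setting, unless another is named: electronic energy, B3LYP-D3(BJ)/def2-SVP, the gas phase, with a barrier measured from the complex of the two partners. The charges are IAO charges and the bond orders are of Wiberg's kind, in the IAO basis.

Where do Si4, Si3 and H3 stand at the opening of the path? 2% of the way along the stretch of the path in which the bonds change, the electronic energy at B3LYP-D3(BJ)/def2-SVP in the gas phase lies 5.3 kcal/mol above the complex of the two partners; Si4-Si3 measures 2.96 Å (bond order 0.15), Si4-H3 measures 1.85 Å (0.29), Si3-H3 measures 1.53 Å (0.64).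

Where does the transition state lie? The transition state is reached at 66% of the stretch of the path in which the bonds change.

How high is it? The climb comes out as a barrier of 23.2 kcal/mol in electronic energy above the complex of the two partners at B3LYP-D3(BJ)/def2-SVP in the gas phase. Right beside it stands a barrier of 19.2 kcal/mol in electronic energy above the complex of the two partners at ωB97M-V/def2-TZVP//B3LYP-D3(BJ)/def2-SVP in the gas phase.

How far have Si4-Si3, Si4-H3 and Si3-H3 come at the transition state? At the transition state the three forming and breaking bonds stand, on average, at 62% of their change in bond order; under 40% counts as early and over 60% as late, so it is late; the per cent of the stretch measures something else, the place on the way. The path has a single stage.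

Now I turn to H3, Si3 and Si4 once again. 74% of the way along the stretch of the path in which the bonds change, the electronic energy at B3LYP-D3(BJ)/def2-SVP in the gas phase lies 22.2 kcal/mol above the complex of the two partners; Si4-Si3 measures 2.41 Å (bond order 0.68), Si4-H3 measures 1.60 Å (0.75), Si3-H3 measures 2.00 Å (0.17).

The path goes on beyond the point at 74% of that stretch: the energy there is still 47.0 kcal/mol above the minimum at the product end of the path. The calculation gives a reaction energy of -24.8 kcal/mol in electronic energy between the minima at the two ends of the path at B3LYP-D3(BJ)/def2-SVP in the gas phase.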